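The question: which bonds change in the step `CC(=O)c1ccc([N+:9]([C-:2](C)[CH:3]=[CH2:1])=[CH2:6])cc1>>CC(=O)c1ccc([N:9]2[C:2](C)=[CH:3][CH2:1][CH2:6]2)cc1`, and how high is its barrier?

In the drawn reactant, N9 bears the formal positive charge and carries an aryl ring with an acetyl group in the para position. N9 is also joined by a double bond to C6, a plain methylene end with two hydrogens and no other substituent. Its third neighbour is C2, which bears the formal negative charge, a methyl group and a vinyl group made up of C3 and C1. C3 has one hydrogen, and C1, the far end of the vinyl group, has two.

As drawn, from left to right, this step is a 1,5-electrocyclisation of a C-vinyl azomethine ylide.

The chain C6, N9, C2, C3, C1 has a methylene carbon at each end, so these ends can join. The product `CC(=O)c1ccc([N:9]2[CH2:6][CH2:1][CH:3]=[C:2]2C)cc1` has a five-membered ring. Reading the two drawings against each other, C6-C1 forms. C3-C1 drops to a single bond, N9-C6 drops to a single bond, and C2-C3 rises to a double bond. No drawn bond breaks, and the methyl group ends up on the ring double bond.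

Three things remain open. How long is the new bond at the transition state? How far have the drawn bonds changed there? What charge do the two joining ends carry on the way?

The optimised transition state has a C6-C1 distance of 2.52 Å at the transition state, and the path finishes with a C6-C1 distance of 1.54 Å at the product end of the path. By bond order is meant the Wiberg bond order in the IAO basis, by charge the IAO charge, at B3LYP-D3(BJ)/def2-SVP. At the saddle point the calculation has a bond order of 0.40 for C6-C1 at the transition state, and C6-C1 has made 26% of its change in bond order. The three bonds of the chain stand at a bond order of 1.45 for C2-C3, a bond order of 1.27 for N9-C6 and a bond order of 1.49 for C3-C1.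

For the methylene end attached to nitrogen, the calculation has a charge of -0.34 e on C6 at the reactant end of the path and a charge of -0.27 e on C6 at the transition state. The vinyl end shows a charge of -0.35 e on C1 at the reactant end of the path and a charge of -0.34 e on C1 at the transition state.

Where does this point lie between reactant and product? The saddle point is early, and along the path the bonds change in one stage.

How high is the climb, and where does the step end? Unless something else is named, an energy here is a free energy (harmonic, 1 atm) at ωB97M-V/def2-TZVP on geometries from B3LYP-D3(BJ)/def2-SVP in the gas phase and a barrier is counted from the reactant at its lowest located minimum. The calculation arrives at a barrier of 11.0 kcal/mol at ωB97M-V/def2-TZVP//B3LYP-D3(BJ)/def2-SVP in the gas phase, in free energy (harmonic, 1 atm), above the reactant at its lowest located minimum. The step closes with a -44.6 kcal/mol reaction energy at ωB97M-V/def2-TZVP//B3LYP-D3(BJ)/def2-SVP in the gas phase, in free energy (harmonic, 1 atm), between the reactant and the product, each at its lowest located minimum.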